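Which bonds have to be made and broken between the labelled atoms in `CC(=O)[C:5]#[N+:1][O-:9].CC[C:4]#[CH:2]>>CC[c:4]1[c:5](C(C)=O)[n:1][o:9][cH:2]1`, and what barrier does this step have in two kinds of calculation?

As drawn, from left to right, this step is a 1,3-dipolar cycloaddition of a nitrile oxide to an alkyne.

Two bonds have to be made, C5-C4 and O9-C2, and no bond has to be broken outright. The nitrile oxide `CC(=O)[C:5]#[N+:1][O-:9]` offers a chain of three atoms, C5, N1 and O9, with a triple bond C5-N1 and a single bond N1-O9. N1 carries the formal positive charge and O9 the formal negative charge, and the molecule is neutral overall. C5 bears an acetyl group, whose carbonyl carbon is bonded directly to C5. The alkyne `[CH:2]#[C:4]CC` has its triple bond C4-C2 at the end of the chain. C2 is the terminal carbon and bears one hydrogen; C4 bears an ethyl group.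

The pairing of the ends is fixed by the labels. C5, the carbon end of the nitrile oxide, takes C4, the alkyne carbon with the ethyl group, in the new bond C5-C4. O9, the oxygen end, takes the terminal carbon C2 in the new bond O9-C2. Of the two triple bonds, C5-N1 drops to a double bond and C4-C2 drops to a double bond. The acetyl and ethyl groups keep their own bonds as drawn.

The product `CC[c:4]1[cH:2][o:9][n:1][c:5]1C(C)=O` is an isoxazole, a new five-membered ring closed by C5-C4 and O9-C2, and it carries no formal charges. C5 now bears the acetyl group, C4 the ethyl group and C2 its hydrogen.

Counted from the separated molecules: electronic energies, gas phase, geometries from B3LYP-D3(BJ)/def2-SVP throughout. The barrier of this step: 15.9 kcal/mol at M06-2X/def2-TZVP; 13.4 kcal/mol at ωB97M-V/def2-TZVP; the move, -2.5 kcal/mol. The 111 steps of its class computed alike show -2.9 kcal/mol in the median for that change, eight of ten between -3.8 kcal/mol and -1.5 kcal/mol: this step lies inside that span. For a next step of this class computed alike: add the class's median to the barrier at M06-2X/def2-TZVP and allow for 1.4 kcal/mol: in eight of ten or more of these steps the sum lay that near the barrier at ωB97M-V/def2-TZVP. On this step itself 15.9 kcal/mol with the median added gives 13.0 kcal/mol, 0.4 kcal/mol from the 13.4 kcal/mol at ωB97M-V/def2-TZVP: within that allowance; without the median added the miss is 2.5 kcal/mol; this step is one of the 111 steps counted.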